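`[CH:4]#[N+:7][CH2-:2].FC(F)C[C:3]#[CH:1]>>FC(F)C[C:3]1=[CH:1][CH:4]=[N:7][CH2:2]1`

`c1ccc([C:4]#[N+:7][CH2-:2])cc1.FC(F)C[C:3]#[CH:1]>>FC(F)C[C:3]1=[CH:1][C:4](c2ccccc2)=[N:7][CH2:2]1`

Read from left to right, both reactions drawn here are of one class: each is a 1,3-dipolar cycloaddition of a nitrile ylide to an alkyne.

One group separates the two structures: C4 of the nitrile ylide bears a hydrogen atom in the hydrogen member and a phenyl ring in the phenyl member. The alkyne partner is one and the same molecule for both. The ylide is a chain of three atoms, C4, N7 and C2. C4 is triple-bonded to N7, which bears a positive formal charge, and N7 is singly bonded to C2, a methylene end with a negative formal charge. The alkyne has its triple bond between C1 and C3. C1 is the terminal carbon and holds a hydrogen. C3 carries a methylene, and that methylene is bonded to a carbon with two fluorine atoms and one hydrogen.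

In both members two bonds form, C4-C1 and C2-C3, and no bond breaks. C1-C3, triple in the alkyne, is a double bond in the product. The group that varies stands directly on C4, an atom that takes part in a new bond.

Each product is a five-membered ring containing one nitrogen. Its ring runs C3, C1, C4, N7, C2 and back to C3, with a carbon-carbon double bond at C3 and C1 and a carbon-nitrogen double bond at C4 and N7, while C2 is a methylene. The fluorinated chain sits on C3.

A barrier means, for both members, the height above the separated molecules; the barriers are given in electronic energy, in the gas phase; one set of geometries, from B3LYP-D3(BJ)/def2-SVP, serves both levels; which barrier is the lower is said only for gaps over 1.0 kcal/mol.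

The hydrogen member's barrier stands at 6.6 kcal/mol and the phenyl member's at 5.2 kcal/mol at B3LYP-D3(BJ)/def2-SVP; between the two lies a gap of 1.4 kcal/mol, the phenyl member being the lower.

The barriers at B3LYP-D3(BJ)/def2-TZVP are 7.9 kcal/mol for the hydrogen member and 6.7 kcal/mol for the phenyl member; between the two lies a gap of 1.2 kcal/mol, the phenyl member being the lower.

The barriers move by +1.3 kcal/mol for the hydrogen member and by +1.5 kcal/mol for the phenyl member between B3LYP-D3(BJ)/def2-SVP and B3LYP-D3(BJ)/def2-TZVP; the phenyl member's barrier less the hydrogen member's makes a gap of -1.4 kcal/mol before the change and of -1.2 kcal/mol after, a move of 0.2 kcal/mol.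

For the 136 pairs counted in this class, which 153 reactions make up, the sizes of the moves have these medians: 1.6 kcal/mol for a barrier, 0.3 kcal/mol for a gap; for eight of ten gaps the move is 0.6 kcal/mol or less; counted over the 99 pairs whose gap is called at B3LYP-D3(BJ)/def2-SVP: the same order at B3LYP-D3(BJ)/def2-TZVP in 87, the other order in none, too close to call in 12; this pair is one of those counted.

Where a further pair of the class comes in, the gap at B3LYP-D3(BJ)/def2-SVP carries over to B3LYP-D3(BJ)/def2-TZVP as it is, within 0.6 kcal/mol in eight cases of ten; against a gap's 0.3 kcal/mol, a barrier's own median move is 1.6 kcal/mol: twice as much or more; what is counted is what the change of level does to a pair's gap, not the error of either level.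

Here the gap moves by 0.2 kcal/mol, which is within the allowance of 0.6 kcal/mol; the phenyl member has the lower barrier at B3LYP-D3(BJ)/def2-SVP and at B3LYP-D3(BJ)/def2-TZVP alike: the order holds.

How often such an estimate holds was counted on some computed cases of the class; for further cases it may hold less often.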